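The azide `Clc1ccc([N:8]=[N+:6]=[N-:1])cc1` carries a chlorophenyl ring on N8, and N8, N6 and N1 make up its chain, with N1 at the free end. The alkyne `CCO[C:7]#[CH:9]` carries an ethoxy group on C7 and a hydrogen on C9. The step as drawn is `Clc1ccc([N:8]=[N+:6]=[N-:1])cc1.CCO[C:7]#[CH:9]>>CCO[c:7]1[n:8](-c2ccc(Cl)cc2)[n:6][n:1][cH:9]1`. The step drawn here, read from left to right, is a 1,3-dipolar cycloaddition of an azide to an alkyne. Two bonds form, N8-C7 and N1-C9, and the product holds a ring of five atoms.

The forecaster reasoned that the ethoxy group makes C9 the most nucleophilic site of the alkyne and leaves C7 electron-poor. It mistakenly reasoned that the chlorophenyl ring makes N8 the electrophilic end of the azide and N1 the nucleophilic end, whereas the substituted N8 is the nucleophilic end and N1 the electrophilic one. From that premise, the forecaster judged the pairing of N8 with C7 and N1 with C9 to be mismatched in polarity, though this pairing is in fact matched. It expected a barrier above that of a well-matched pairing and below that of an unactivated aryl azide with an ordinary alkyne. The forecaster assumed that trading the triple bond and the cumulated pi system of the azide for two new sigma bonds in the ring would make the step strongly exothermic. It expected the ethoxy group to add a little stabilisation through conjugation with the ring.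

Energies are given in electronic energy at ωB97M-V/def2-TZVP//B3LYP-D3(BJ)/def2-SVP in the gas phase and a barrier is counted from the separated molecules, unless something else is named. The calculation gives a barrier that comes to 18.4 kcal/mol above the separated molecules, in electronic energy at ωB97M-V/def2-TZVP//B3LYP-D3(BJ)/def2-SVP in the gas phase. The blind forecast of 20.0 kcal/mol for the barrier in electronic energy above the separated molecules at ωB97M-V/def2-TZVP//B3LYP-D3(BJ)/def2-SVP in the gas phase lies 1.6 kcal/mol over the calculated value and counts as a hit.

The next kind of energy brings a barrier that comes to 18.8 kcal/mol above the separated molecules, in electronic energy with zero-point energy at ωB97M-V/def2-TZVP//B3LYP-D3(BJ)/def2-SVP in the gas phase. Thermal terms then yield a barrier that comes to 18.6 kcal/mol above the separated molecules, in enthalpy at ωB97M-V/def2-TZVP//B3LYP-D3(BJ)/def2-SVP in the gas phase. The step to free energy arrives at a barrier that comes to 30.0 kcal/mol above the separated molecules, in free energy (harmonic, 1 atm) at ωB97M-V/def2-TZVP//B3LYP-D3(BJ)/def2-SVP in the gas phase. At B3LYP-D3(BJ)/def2-SVP in the gas phase, free energy (harmonic, 1 atm) in place of electronic energy raises the barrier, counted from the separated molecules, by 11.6 kcal/mol.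

The treatment of low modes after Grimme places the entropy of each vibration between that of a harmonic oscillator and that of a free rotor, closer to the rotor the softer the vibration, while zero-point energy and enthalpy stay harmonic. This treatment produces a barrier that comes to 31.8 kcal/mol above the separated molecules, in free energy (low modes after Grimme, 1 atm) at ωB97M-V/def2-TZVP//B3LYP-D3(BJ)/def2-SVP in the gas phase. A change of standard state leads to a barrier that comes to 28.2 kcal/mol above the separated molecules, in free energy (harmonic, 1 M) at ωB97M-V/def2-TZVP//B3LYP-D3(BJ)/def2-SVP in the gas phase. The same change applied to the Grimme treatment leaves a barrier that comes to 29.9 kcal/mol above the separated molecules, in free energy (low modes after Grimme, 1 M) at ωB97M-V/def2-TZVP//B3LYP-D3(BJ)/def2-SVP in the gas phase.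

What remains is where the step leads. The path shows a reaction energy that comes to -68.8 kcal/mol between the minima at the two ends of the path, in electronic energy at B3LYP-D3(BJ)/def2-SVP in the gas phase. It also shows a reaction energy that comes to -71.4 kcal/mol between the minima at the two ends of the path, in electronic energy at ωB97M-V/def2-TZVP//B3LYP-D3(BJ)/def2-SVP in the gas phase. The two sides have a reaction energy that comes to -77.8 kcal/mol between the separate, relaxed molecules of the two sides, in electronic energy at ωB97M-V/def2-TZVP//B3LYP-D3(BJ)/def2-SVP in the gas phase. The blind forecast of -55.0 kcal/mol for the reaction energy in electronic energy between the separate, relaxed molecules of the two sides at ωB97M-V/def2-TZVP//B3LYP-D3(BJ)/def2-SVP in the gas phase lies 22.8 kcal/mol over the calculated value.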